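I start with what is drawn. The reactant is `CO[C:4]1([CH2:7][CH:2]=O)C[N:3]1N`. C4 is a ring carbon of a three-membered ring that also holds N3 and one unlabelled methylene carbon. C4 bears a methoxy group. C4 also bears the methylene C7, and C7 carries the aldehyde carbon C2. N3 carries an amino group. The product is `CO[C:4](C[N:3](N)[CH:2]=O)=[CH2:7]`. I list the changes. N3-C2 forms. C2-C7 breaks. N3-C4 breaks, so the small ring opens. C4-C7 rises to a double bond, and C7 ends as a terminal methylene. The reacting atoms N3, C2, C7 and C4 make a ring of four atoms at the transition state.

What would one say from the structures alone? The forecaster reasoned that N3 has a lone pair and that C2 is the only electrophilic site within reach. It reasoned that the natural opening move should be attack of N3 on C2. The forecaster thought that this addition would be the costly part, since it would separate charge and crowd four bonds onto the ring nitrogen. The forecaster pictured the ring opening afterwards, with the methoxy group expected to support positive character at C4. It reasoned that the cut between C2 and C7 would come after the new bond to nitrogen. The forecaster expected two stages with no true intermediate between them. The forecaster judged that the transition state should lie midway along the bond changes. It expected the release of ring energy and the methoxy group to offset some of the cost of the barrier.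

Now I walk the path. I fix my conventions: the bond orders are of Wiberg's kind, in the IAO basis and the charges are IAO charges. For the energies, unless something else is named, an energy here is an electronic energy at B3LYP-D3(BJ)/def2-SVP in the gas phase, and a barrier is counted from the minimum at the reactant end of the path.

My question at the start concerns the ring bond and the new bond to nitrogen. The calculation gives a clear sequence here: along the path N3-C4 changes before N3-C2. I commit to that and move on.

Next I look at the top of the climb. I want to see where the ring bond stands, and what the two bonds at C2 are doing. The calculation finds that at 49% of the stretch of the path in which the bonds change the electronic energy at B3LYP-D3(BJ)/def2-SVP in the gas phase is 41.0 kcal/mol above the minimum at the reactant end of the path, with N3-C2 at 2.02 Å (bond order 0.48), C2-C7 at 1.66 Å (0.75), N3-C4 at 2.16 Å (0.09). The forecaster's guess that N3 would add to C2 before the ring opened does not hold: the ring is already open at this point. That is where I look for the saddle point, and the transition state lies at 49% of the stretch of the path in which the bonds change. On the position: the blind forecast that the transition state would be central holds: judged by how far the bond changes have come, the transition state is central.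

How high is it? The path's own value is a barrier of 41.0 kcal/mol in electronic energy above the minimum at the reactant end of the path at B3LYP-D3(BJ)/def2-SVP in the gas phase. Beside it, the calculation gives a barrier of 45.4 kcal/mol in electronic energy above the minimum at the reactant end of the path at ωB97M-V/def2-TZVP//B3LYP-D3(BJ)/def2-SVP in the gas phase. On the height: the blind forecast of 31.0 kcal/mol for the barrier in electronic energy above the minimum at the reactant end of the path at B3LYP-D3(BJ)/def2-SVP in the gas phase came out 10.0 kcal/mol too low.

Then I go on toward the product end. The things to watch now are the bond from C2 to C7 and the bond from C2 to nitrogen. The calculation finds that at 75% of the stretch of the path in which the bonds change the electronic energy at B3LYP-D3(BJ)/def2-SVP in the gas phase is 8.4 kcal/mol above the minimum at the reactant end of the path, with N3-C2 at 1.49 Å (bond order 0.94), C2-C7 at 2.30 Å (0.13), N3-C4 at 2.27 Å (0.02).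

Two matters remain. On the sequence of the two bonds at C2: the blind forecast that N3-C2 would change before C2-C7 along the path has the numbers leaning in its favour: the bond orders at the transition state put N3-C2 ahead, though the lead is not wide enough on every measure for a firm call. On the shape of the path: the forecast that the path would run in two stages holds: the path runs in two stages through a single transition state, with no minimum between them.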